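Both reactions start from the same ketene, `O=[C:6]=[CH:4]Br`, with a bromine on C4 and the ketene oxygen on C6. Its partner is an aldehyde, `[O:5]=[CH:7]c1ccc(F)cc1` in one member and `CN(C)c1ccc([CH:7]=[O:5])cc1` in the other. The aldehyde carbon C7 carries a 4-fluorophenyl group in the first and a 4-(dimethylamino)phenyl group in the second. That group is the one change, and it stands directly on C7, an atom that gains a bond. C4-C7 forms and C6-O5 forms. C4-C6 drops to a single bond, and C7-O5 drops to a single bond. The product holds a four-membered ring.

What should the change do to the step? The forecaster reasoned that the step would be polar, with O5 bonding to C6 ahead of C4-C7 and with positive charge gathering on C7. It reasoned that the dimethylamino group would pass electron density through the ring to C7, and that the fluorine would do less for that charge. The forecaster concluded that the 4-(dimethylamino)phenyl member would have the lower barrier, and it reasoned that a polar step would respond strongly to such a group.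

Now the barriers. The level is ωB97M-V/def2-TZVP//B3LYP-D3(BJ)/def2-SVP in the gas phase and the energies are given in electronic energy, unless something else is named; a barrier is counted from the separated molecules. The blind forecast that the 4-(dimethylamino)phenyl member would have the lower barrier holds: the barrier in electronic energy above the separated molecules at ωB97M-V/def2-TZVP//B3LYP-D3(BJ)/def2-SVP in the gas phase for the 4-fluorophenyl member, 20.1 kcal/mol, is higher than that for the 4-(dimethylamino)phenyl member, 18.1 kcal/mol. As for the size of the gap, the blind forecast of 4.0 kcal/mol for the gap by which the 4-(dimethylamino)phenyl member would lie below the other, both barriers taken in electronic energy above the separated molecules at ωB97M-V/def2-TZVP//B3LYP-D3(BJ)/def2-SVP in the gas phase, came out 2.0 kcal/mol too large, which counts as a hit. In the calculation, the barrier in electronic energy above the separated molecules at ωB97M-V/def2-TZVP//B3LYP-D3(BJ)/def2-SVP in the gas phase of the 4-(dimethylamino)phenyl member lies 2.0 kcal/mol below that of the 4-fluorophenyl member.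

What happens at each transition state? By bond order is meant the Wiberg bond order in the IAO basis, by charge the IAO charge, at B3LYP-D3(BJ)/def2-SVP. The group stands on C7. The next bond to ask about is C4-C7. The optimised structures have C4-C7 at 2.48 Å at the transition state of the 4-fluorophenyl member and C4-C7 at 2.51 Å at the transition state of the 4-(dimethylamino)phenyl member. The other new bond is C6-O5. C6-O5 at the transition state of the 4-(dimethylamino)phenyl member, 1.57 Å, is shorter than that bond at the transition state of the 4-fluorophenyl member, 1.67 Å. Each member has its own balance of the two bonds: C6-O5 is further along than C4-C7 at the transition state of the 4-fluorophenyl member, and C6-O5 is further along than C4-C7 at the transition state of the 4-(dimethylamino)phenyl member. Along the path, the transition state of the 4-fluorophenyl member is early, and the transition state of the 4-(dimethylamino)phenyl member is central.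

How is charge spread over the reacting atoms? Across three of them, the two members are about the same in the charge on C4, the charge on C6 and the charge on O5, all at the transition state. At C7, the atom that carries the group, the charge on C7 at the transition state of the 4-(dimethylamino)phenyl member, 0.18 e, is more negative than that at the transition state of the 4-fluorophenyl member, 0.21 e.

Where does the step end? At the product, the reaction energy in electronic energy between the separate, relaxed molecules of the two sides at ωB97M-V/def2-TZVP//B3LYP-D3(BJ)/def2-SVP in the gas phase for the 4-(dimethylamino)phenyl member, -31.0 kcal/mol, is higher than that for the 4-fluorophenyl member, -32.2 kcal/mol.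

Does the C6-O5 distance at the transition state go along with the barrier?

In this pair the lower barrier in electronic energy above the separated molecules at ωB97M-V/def2-TZVP//B3LYP-D3(BJ)/def2-SVP in the gas phase goes with the shorter C6-O5 distance at the transition state.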